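Start with the groups that stand on the reacting atoms in `C[c:7]1[n:4][n:8][n:2](-c2cccc(C3CCC3)c2)[n:9]1>>C[C:7]#[N+:9][N-:2]c1cccc(C2CCC2)c1.[N:4]#[N:8]`: a methyl group on C7 and a substituted phenyl ring on N2. That phenyl ring carries a cyclobutyl group at its meta position. As drawn, from left to right, this step is a loss of dinitrogen from a 2,5-disubstituted tetrazole to a nitrile imine. What is the reactant, then? It is a five-membered ring of one carbon and four nitrogens. Walk round it with me: C7, N4, N8, N2, N9, and back to C7. You see that C7 has two nitrogen neighbours, N4 and N9, and that the methyl group is its one substituent. N2 has N8 and N9 as its ring neighbours, and it is the one ring nitrogen with a substituent. N4, N8 and N9 bear nothing beyond their neighbours in the ring. The reactant as drawn has no formal charges. The phenyl ring and its cyclobutyl group appear unchanged on both sides of the arrow.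

Which bonds have to go? Two bonds break: C7-N4 and N2-N8. That takes N4 and N8 out of the ring as a pair, and the pair leaves as dinitrogen, with N8-N4 drawn as a triple bond. What remains? An open chain of C7, N9 and N2. C7 now bears the methyl group and a triple bond to N9, drawn as C7-N9. N9 carries a formal positive charge, and N2, still holding its aryl group, carries a formal negative charge.

On geometries from B3LYP-D3(BJ)/def2-SVP throughout: electronic energies in the gas phase, with barriers from the minimum at the reactant end of the path. This step's barrier is 46.0 kcal/mol at M06-2X/def2-TZVP and 47.3 kcal/mol at ωB97M-V/def2-TZVP: it moves by +1.3 kcal/mol. That move has a median of +1.3 kcal/mol in its class (40 steps computed alike) and runs from +0.4 kcal/mol to +1.5 kcal/mol in eight of ten: this step lies inside that span. Add the class's median to a barrier at M06-2X/def2-TZVP: in eight of ten or more of these steps the sum lay within 0.9 kcal/mol of the barrier at ωB97M-V/def2-TZVP; on a next step of the class allow for as much. For this step too the sum came within the allowance: 47.3 kcal/mol, 0.0 kcal/mol from its barrier at ωB97M-V/def2-TZVP.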